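The bonds to make and the bonds to break come straight off the drawing of the step: `C[Si](C)(C)C[C:9](/[CH:6]=[N:5]/C)=[N+:1]=[N-:7]>>C[Si](C)(C)C[c:9]1[cH:6][n:5](C)[n:7][n:1]1`. As drawn, from left to right, this step is a ring closure of an alpha-diazoimine to a 1,2,3-triazole. N5-N7 is the one new bond, and the drawing shows no bond that is gone. On the reactant side the molecule is an open chain. C9 is the diazo carbon: it carries N1, and N1 carries the end nitrogen N7, with a positive formal charge on N1 and a negative one on N7. C9 also holds the imine carbon C6, which bears one hydrogen and a double bond to N5. N5 bears a methyl group. The third group on C9 is a methylene that leads to a trimethylsilyl group. On the product side the molecule is a neutral five-membered ring of two carbons and three nitrogens, with no formal charges. N5-N7 closes that ring between the imine nitrogen and the end of the diazo unit. N5-C6 and C9-N1 each drop to a single bond, and C6-C9 rises to a double bond. In the ring, N7 stands between N1 and N5, and neither N1 nor N7 carries a substituent. One set of geometries, optimised at B3LYP-D3(BJ)/def2-SVP, serves both levels; each reaction energy is taken between the reactant and the product, each at its lowest located minimum; the comparison is of electronic energies in the gas phase. This step's reaction energy reads -22.8 kcal/mol at B3LYP-D3(BJ)/def2-SVP and -28.6 kcal/mol at ωB97M-V/def2-TZVP, a shift of -5.8 kcal/mol. Over 92 counted steps of this class, the median shift is -4.5 kcal/mol, with eight of ten between -5.7 kcal/mol and -3.9 kcal/mol; this step, one of those counted, lies under that span. For a further step of this class, its reaction energy at B3LYP-D3(BJ)/def2-SVP less 4.5 kcal/mol stands for the one at ωB97M-V/def2-TZVP, usually to within 1.2 kcal/mol, as far as that span reaches from the median; the margin is on the shift between the two levels alone, not on how accurate either level is. This step by the rule: -22.8 kcal/mol less 4.5 kcal/mol comes to -27.3 kcal/mol; the value computed at ωB97M-V/def2-TZVP is -28.6 kcal/mol, 1.3 kcal/mol away, outside the margin.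

How often such an estimate holds was counted on some computed cases of the class; for further cases it may hold less often.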